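In `CC(C)/[N:7]=[CH:6]/[CH:2]=[CH:4]\[O:9][C:5](C)=O` an acetyl group sits on O9, with C5 as its carbonyl carbon, and an isopropyl group sits on N7, the imine nitrogen; the product as drawn is `CC(C)[N:7]([C:5](C)=O)/[CH:6]=[CH:2]\[CH:4]=[O:9]`. As drawn, from left to right, this step is a 1,5-shift of an acyl group from oxygen to nitrogen. The reactant is an enol acetate: O9 is bound to C4, and C4 carries a double bond to C2. A single bond joins C2 to C6, the imine carbon, which carries a double bond to N7. O9 and N7 are the two ends of a five-atom chain, and the double bond between C2 and C4 is drawn with C6 and O9 cis. N7-C5 forms and O9-C5 breaks. C5 passes from O9 to N7, carrying its methyl group and its carbonyl oxygen. C6-C2 rises to a double bond, C4-O9 rises to a double bond, N7-C6 drops to a single bond, and C2-C4 drops to a single bond. The product is an amide: N7 bears the acetyl group, the isopropyl group and C6. O9 is now the oxygen of an aldehyde at C4, and the double bond between C6 and C2 is drawn with N7 and C4 cis. One level serves throughout, B3LYP-D3(BJ)/def2-SVP, and the energies are electronic; barriers are heights above the reactant at its lowest located minimum; no structure was relaxed in a solvent model: each such model acts on the gas-phase geometries as they are. For this step a barrier of 13.8 kcal/mol in the gas phase stands beside one of 11.8 kcal/mol in a conductor-like polarizable continuum model of acetonitrile, a shift of -2.0 kcal/mol with the change of medium. Taking the 155 counted steps of the class together, the median of the shifts is -1.8 kcal/mol, and -2.9 kcal/mol to -0.5 kcal/mol is the span of eight in ten; this step belongs to those counted and lies within that span. Turning to a further step of this class, take 1.8 kcal/mol off the value in the gas phase, and the result estimates that step's barrier in the conductor-like model of acetonitrile, plus or minus 1.3 kcal/mol (so far does the span reach from its median); the margin tells how well the one medium's barrier can stand in for the other's, nothing on the continuum model's accuracy; at 1.3 kcal/mol the margin is over half of the median's 1.8 kcal/mol: the rule says which way the barrier shifts rather than how far. Taking this step as the case, 13.8 kcal/mol less 1.8 kcal/mol is 12.0 kcal/mol, and the calculation in the conductor-like model of acetonitrile has 11.8 kcal/mol; the two lie 0.2 kcal/mol apart, inside the margin; had nothing been taken off, 2.0 kcal/mol would lie between the two.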